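A: The forecaster saw the structures, the bonds that change, the level and the medium. It saw no number of the calculation, so it had no energy, no length, no bond order and no charge to lean on.

B: Then show me what it saw.

A: The step as drawn is `c1ccc(Cc2cc[c:1]([N:2]=[N+:6]=[N-:9])[n:3]c2)cc1>>c1ccc(Cc2cc[c:1]3[n:2][n:6][n:9][n:3]3c2)cc1`.

A: The step drawn here, read from left to right, is an azide-tetrazole ring closure.

B: Which atoms have to meet?

A: The azide chain stands on C1 of the pyridine ring. N2 is bound to C1, N6 is the central nitrogen and N9 is the terminal one. N3 is the ring nitrogen bound to C1. The new bond is N3-N9. The product has a five-membered ring of four nitrogens and one carbon, fused to the six-membered ring.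

B: Where did the forecaster place the cost of that closure?

A: The forecaster reasoned that the cost would lie in bending the stiff azide chain and in disturbing the pyridine ring. The forecaster reasoned that the gain would come from the new nitrogen-nitrogen bond and the new ring. It thought that closure along a conjugated chain would keep the cost in check, and it guessed a figure for the barrier.

B: And the geometry at the top of the path?

A: The forecaster expected the azide to be bent there, and it guessed a definite N3-N9 distance. It reasoned that the step would be close to balance in energy, so the transition state should be central.

B: Now the calculation. Is there a true saddle point between the two ends?

A: The optimised structure has a single imaginary frequency of 267i cm-1. Along the path the bonds change in one stage.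

B: How close are the two nitrogens at that point?

A: The computed geometry has an N3-N9 distance of 1.98 Å at the transition state. The forecast of 2.00 Å for N3-N9 came out 0.02 Å too long, which counts as a hit. The path ends with an N3-N9 distance of 1.35 Å at the product end of the path.

B: What happens to the electrons on those two atoms?

A: Charges are IAO charges and bond orders are Wiberg bond orders in the IAO basis, at B3LYP-D3(BJ)/def2-SVP. The ring nitrogen carries a charge of -0.31 e on N3 at the reactant end of the path, then a charge of -0.18 e on N3 at the transition state. The azide end carries a charge of -0.14 e on N9 at the reactant end of the path, then a charge of -0.08 e on N9 at the transition state.

B: How far have the bonds come?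

A: The saddle structure shows a bond order of 0.45 for N3-N9, a bond order of 1.18 for C1-N2 and a bond order of 2.09 for N6-N9. N3-N9 has made 36% of its change in bond order. The blind forecast that the transition state would be central does not hold: the transition state is early.

B: That leaves the energy. Where do the two ends lie, and how high is the climb between them?

A: What follows is electronic energy at M06-2X/def2-TZVP on geometries from B3LYP-D3(BJ)/def2-SVP in the gas phase wherever nothing else is named, with each barrier counted from the minimum at the reactant end of the path. The calculation gives a reaction energy in electronic energy between the minima at the two ends of the path at M06-2X/def2-TZVP//B3LYP-D3(BJ)/def2-SVP in the gas phase that comes to -2.9 kcal/mol. For the climb it has a barrier of 23.4 kcal/mol in electronic energy above the minimum at the reactant end of the path at M06-2X/def2-TZVP//B3LYP-D3(BJ)/def2-SVP in the gas phase. The blind forecast of 20.0 kcal/mol for the barrier in electronic energy above the minimum at the reactant end of the path at M06-2X/def2-TZVP//B3LYP-D3(BJ)/def2-SVP in the gas phase came out 3.4 kcal/mol too low.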